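`COC[C:7]1=[CH:6][CH2:8][S:1](=O)(=O)[C:4]1(C)C`

Two bonds have to break, C8-S1 and C4-S1, and none is drawn as forming, in `COC[C:7]1=[CH:6][CH2:8][S:1](=O)(=O)[C:4]1(C)C>>COC[C:7]([CH:6]=[CH2:8])=[C:4](C)C.O=[S:1]=O`. Start with the left side. The ring as drawn has five atoms, and the sulfur in it carries two oxygens. S1 is tied on one side to C8, a methylene carbon, and on the other to C4, which carries two methyl groups. C7 carries the methoxymethyl side chain and is double-bonded to C6. On the right side, S1 has left with its two oxygens. C6-C7 drops to a single bond. C8-C6 rises to a double bond. C7-C4 rises to a double bond. The step drawn here, read from left to right, is a cheletropic loss of sulfur dioxide from a 3-sulfolene to a diene.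

A synthetic chemist planning this step wants one number for the price of getting over the top, and that is where the questions begin. How high is the saddle point? Which kind of energy is being quoted? From which starting structure does the count run?

Before any number, the terms: what follows is electronic energy at ωB97M-V/def2-TZVP on geometries from B3LYP-D3(BJ)/def2-SVP in the gas phase, with each barrier counted from the reactant at its lowest located minimum, wherever nothing else is named. The calculation places a 38.5 kcal/mol barrier in electronic energy above the reactant at its lowest located minimum at ωB97M-V/def2-TZVP//B3LYP-D3(BJ)/def2-SVP in the gas phase on this step.

Next comes the zero-point energy. With that term included, the step shows a 36.4 kcal/mol barrier in electronic energy with zero-point energy above the reactant at its lowest located minimum at ωB97M-V/def2-TZVP//B3LYP-D3(BJ)/def2-SVP in the gas phase. Seen as a shift, going from electronic energy to electronic energy with zero-point energy at B3LYP-D3(BJ)/def2-SVP in the gas phase lowers the barrier, counted from the reactant at its lowest located minimum, by 2.1 kcal/mol.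

Then enthalpy. The enthalpy of activation is the heat that a mole of reactant has to take up at constant pressure to reach the transition state. Counted that way, the step has a 36.9 kcal/mol barrier in enthalpy above the reactant at its lowest located minimum at ωB97M-V/def2-TZVP//B3LYP-D3(BJ)/def2-SVP in the gas phase. Seen as a shift, going from electronic energy to enthalpy at B3LYP-D3(BJ)/def2-SVP in the gas phase lowers the barrier, counted from the reactant at its lowest located minimum, by 1.6 kcal/mol.

Free energy comes next, in its plain form. Here the step shows a 35.6 kcal/mol barrier in free energy (harmonic, 1 atm) above the reactant at its lowest located minimum at ωB97M-V/def2-TZVP//B3LYP-D3(BJ)/def2-SVP in the gas phase. Seen as a shift, going from electronic energy to free energy (harmonic, 1 atm) at B3LYP-D3(BJ)/def2-SVP in the gas phase lowers the barrier, counted from the reactant at its lowest located minimum, by 2.9 kcal/mol.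

Two choices remain inside free energy: the standard state, and the treatment of the low modes. Changing the standard state brings a 35.6 kcal/mol barrier in free energy (harmonic, 1 M) above the reactant at its lowest located minimum at ωB97M-V/def2-TZVP//B3LYP-D3(BJ)/def2-SVP in the gas phase. Changing the treatment of the low modes brings a 35.7 kcal/mol barrier in free energy (low modes after Grimme, 1 atm) above the reactant at its lowest located minimum at ωB97M-V/def2-TZVP//B3LYP-D3(BJ)/def2-SVP in the gas phase. With both choices changed, the step has a 35.7 kcal/mol barrier in free energy (low modes after Grimme, 1 M) above the reactant at its lowest located minimum at ωB97M-V/def2-TZVP//B3LYP-D3(BJ)/def2-SVP in the gas phase.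

One question is still open: where does the count begin? All the figures so far start from the reactant at its lowest located minimum. The path of the step has a reactant end of its own, and this minimum is a second starting point. Counted from there, the step shows a 37.8 kcal/mol barrier in electronic energy above the minimum at the reactant end of the path at ωB97M-V/def2-TZVP//B3LYP-D3(BJ)/def2-SVP in the gas phase.

Where does the step lead? The path closes with a reaction energy of 16.4 kcal/mol in electronic energy between the minima at the two ends of the path at ωB97M-V/def2-TZVP//B3LYP-D3(BJ)/def2-SVP in the gas phase. The same path has a reaction energy of 4.1 kcal/mol in electronic energy between the minima at the two ends of the path at B3LYP-D3(BJ)/def2-SVP in the gas phase.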